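`O=[N+]([O-])c1cccc([N:3]=[N+:7]=[N-:8])c1.C[C:9]#[C:5]Br`

What happens to the barrier of the cycloaddition of an azide to the alkyne `C[C:9]#[C:5]Br` when the group on N3 is changed from 3-nitrophenyl to tert-butyl, and what differs at the transition state?

The alkyne is the same in both reactions, with a methyl group on C9 and a bromine on C5. The azides are `[N-:8]=[N+:7]=[N:3]c1cccc([N+](=O)[O-])c1` and `CC(C)(C)[N:3]=[N+:7]=[N-:8]`, and they differ only in the group on N3. That group sits directly on an atom that gains a bond, as N3-C9 forms. At the other end of the azide, N8-C5 forms and closes the ring.

From the structures the forecaster expected the nitro group to pull density out of the azide. It reasoned that the frontier interactions with the halogenated alkyne would be more balanced for the aryl azide than for the alkyl azide. It thought that charge developing on N3 could spread into the ring, and that the distortion would then cost less. The forecaster pictured the three methyl groups of the tert-butyl group pressing on the methyl group on C9, and it thought the flat ring could turn aside. The forecaster concluded that the 3-nitrophenyl member would have the lower barrier. It judged how wide the gap would be.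

For the energies, the level is ωB97M-V/def2-TZVP//B3LYP-D3(BJ)/def2-SVP in the gas phase and the energies are given in electronic energy, unless something else is named; a barrier is counted from the separated molecules. On the ordering of the two members, the blind forecast that the 3-nitrophenyl member would have the lower barrier holds: the barrier in electronic energy above the separated molecules at ωB97M-V/def2-TZVP//B3LYP-D3(BJ)/def2-SVP in the gas phase for the 3-nitrophenyl member, 21.1 kcal/mol, is lower than that for the tert-butyl member, 22.8 kcal/mol. The blind forecast of 2.0 kcal/mol for the gap by which the 3-nitrophenyl member would lie below the other, both barriers taken in electronic energy above the separated molecules at ωB97M-V/def2-TZVP//B3LYP-D3(BJ)/def2-SVP in the gas phase, came out 0.3 kcal/mol too large, which counts as a hit. In the calculation, the barrier in electronic energy above the separated molecules at ωB97M-V/def2-TZVP//B3LYP-D3(BJ)/def2-SVP in the gas phase of the 3-nitrophenyl member lies 1.7 kcal/mol below that of the tert-butyl member. For comparison, the barrier in electronic energy above the separated molecules at B3LYP-D3(BJ)/def2-SVP in the gas phase for the tert-butyl member, 17.6 kcal/mol, is higher than that for the 3-nitrophenyl member, 15.5 kcal/mol. At the product end of the step, the reaction energy in electronic energy between the separate, relaxed molecules of the two sides at ωB97M-V/def2-TZVP//B3LYP-D3(BJ)/def2-SVP in the gas phase for the tert-butyl member, -74.9 kcal/mol, and that for the 3-nitrophenyl member, -73.9 kcal/mol, are about the same.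

The transition states come next. Bond orders are Wiberg bond orders in the IAO basis and charges are IAO charges, at B3LYP-D3(BJ)/def2-SVP. The question now is how far each forming bond has come. The transition state is early in both members. The two members are about the same in the share of its change in bond order that N3-C9 has made, the share of its change in bond order that N8-C5 has made and the charge on C5, all at the transition state. Of the two bonds being made, N8-C5 and N3-C9 are about equally far along at the transition state of the 3-nitrophenyl member, and N8-C5 and N3-C9 are about equally far along at the transition state of the tert-butyl member.

The charges remain, beginning at the atom that bears the varied group. At N3, the charge on N3 at the transition state of the 3-nitrophenyl member, -0.20 e, is more positive than that at the transition state of the tert-butyl member, -0.23 e. C9 is the alkyne carbon that N3 bonds to. For this carbon, the charge on C9 at the transition state of the tert-butyl member, -0.02 e, is more negative than that at the transition state of the 3-nitrophenyl member, 0.01 e. N8 stands at the other end of the azide and bonds to C5. Here, the charge on N8 at the transition state of the tert-butyl member, -0.16 e, is more negative than that at the transition state of the 3-nitrophenyl member, -0.11 e.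

Does the charge on N8 go along with the barrier in this pair?

In this pair the lower barrier in electronic energy above the separated molecules at ωB97M-V/def2-TZVP//B3LYP-D3(BJ)/def2-SVP in the gas phase goes with the less negative charge on N8 at the transition state.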